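Let us put the whole step on the board: `c1csc([C:9]#[N+:1][O-:2])c1.CO/[CH:7]=[CH:3]/C#N>>CO[C@@H:7]1[C:9](c2cccs2)=[N:1][O:2][C@H:3]1C#N`.

Two bonds have to be made, C9-C7 and O2-C3, and in the drawing no bond has to break outright. C7-C3 drops to a single bond, and C9-N1 is drawn triple on the left and double on the right. Now we read the partners. On the left, C9 carries the thiophene ring and is bonded to N1, and N1 is bonded to O2. C7 carries the methoxy group, C3 carries the cyano group, and those two carbons are joined by the double bond. Once C9 is joined to C7 and O2 to C3, the product has a five-membered ring of C7, C9, N1, O2 and C3.

The step drawn here, read from left to right, is a 1,3-dipolar cycloaddition of a nitrile oxide to an alkene.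

At the saddle point the reacting atoms form a ring of five atoms. We locate that saddle point and the minima on both sides by optimisation at B3LYP-D3(BJ)/def2-SVP. Every other level on our board is a single point on those structures. So two questions are open. What does going to each of those levels do to the barrier? And how high is the barrier at each one?

Before we write any number, one convention: unless the sentence names something else, read every energy as electronic energy at B3LYP-D3(BJ)/def2-SVP in the gas phase and every barrier as measured from the separated molecules.

We take the shifts in turn, beginning with B3LYP-D3(BJ)/def2-TZVP, where the basis set is new. From B3LYP-D3(BJ)/def2-SVP to B3LYP-D3(BJ)/def2-TZVP//B3LYP-D3(BJ)/def2-SVP the barrier, counted from the separated molecules, rises by 3.2 kcal/mol; both barriers are in electronic energy in the gas phase.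

Next on the board is PBE0-D3(BJ)/def2-TZVP, which keeps that basis set and carries a different functional. From B3LYP-D3(BJ)/def2-SVP to PBE0-D3(BJ)/def2-TZVP//B3LYP-D3(BJ)/def2-SVP the barrier, counted from the separated molecules, rises by 2.7 kcal/mol; both barriers are in electronic energy in the gas phase.

Then we write up B3LYP/6-31G(d), a different basis set again. From B3LYP-D3(BJ)/def2-SVP to B3LYP/6-31G(d)//B3LYP-D3(BJ)/def2-SVP the barrier, counted from the separated molecules, rises by 6.1 kcal/mol (this shift includes the effect of dropping the dispersion correction); both barriers are in electronic energy in the gas phase.

Now for the barriers themselves, starting where the structures were found. The calculation gives a barrier of 13.5 kcal/mol above the separated molecules, in electronic energy at B3LYP-D3(BJ)/def2-SVP in the gas phase. In the same order as the shifts, the next entry is a barrier of 16.7 kcal/mol above the separated molecules, in electronic energy at B3LYP-D3(BJ)/def2-TZVP//B3LYP-D3(BJ)/def2-SVP in the gas phase. Beside it we write a barrier of 16.2 kcal/mol above the separated molecules, in electronic energy at PBE0-D3(BJ)/def2-TZVP//B3LYP-D3(BJ)/def2-SVP in the gas phase. The board's last barrier is a barrier of 19.6 kcal/mol above the separated molecules, in electronic energy at B3LYP/6-31G(d)//B3LYP-D3(BJ)/def2-SVP in the gas phase.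

One more question stays open: what is the energy of the whole step, from the separate partners to the separate ring?

We start again at the geometry's own level, with a reaction energy of -29.4 kcal/mol between the separate, relaxed molecules of the two sides, in electronic energy at B3LYP-D3(BJ)/def2-SVP in the gas phase. Next we enter a reaction energy of -25.8 kcal/mol between the separate, relaxed molecules of the two sides, in electronic energy at B3LYP-D3(BJ)/def2-TZVP//B3LYP-D3(BJ)/def2-SVP in the gas phase. Then comes a reaction energy of -33.2 kcal/mol between the separate, relaxed molecules of the two sides, in electronic energy at PBE0-D3(BJ)/def2-TZVP//B3LYP-D3(BJ)/def2-SVP in the gas phase. The column closes with a reaction energy of -25.8 kcal/mol between the separate, relaxed molecules of the two sides, in electronic energy at B3LYP/6-31G(d)//B3LYP-D3(BJ)/def2-SVP in the gas phase.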